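How high is the barrier that guards the bond between the rings of this molecule? The drawing gives the case: `c1[c:6]([Cl:5])[c:7]([c:9]([Cl:8])cc1C(F)(F)F)-[n:4]1[n:2]c(c([c:3]1[NH2:1])-c1ccncc1)SC`. The moving part is N4-C7, the bond joining a pyrazole through its nitrogen N4 to a benzene ring. The step is the passage of two joined aromatic rings through one plane. The pyrazole carries a methylthio group on the carbon bonded to N2 and a pyridyl ring on the carbon bonded to C3, and the benzene ring carries a trifluoromethyl group on the carbon opposite C7. Next to the axis, N2 is bare, C3 bears an amino group, C9 bears a chlorine and C6 bears a chlorine. In the flat form C3 lines up with C9, and N2 with C6. The energies and geometries rest on OrbMol v2, which is a neural network potential.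

The forecaster, working from the drawing alone, first placed the rings almost at right angles, judging conjugation across N4-C7 weak and the electron-poor aryl ring unlikely to gain from it, which left sterics to decide. A slight tilt from that position seemed possible, given the difference between the amino and lone-pair sides and a possible weak contact between an amino hydrogen and the aryl pi cloud or a chlorine. Turning through the plane, the forecaster reasoned, forced Cl8 into the amino group as the dominant clash, while Cl5 pressed against the lone pair of N2 in a lesser but real repulsion between electron-rich atoms. The five-membered ring splayed its substituents outward and eased these contacts, and further relief could come from the amino group pyramidalising, from the angles at C3, N4 and C7 opening, and from the rings bending out of plane. The pyridyl ring beside the amino group seemed likely to resist some of that relief, while the methylthio and trifluoromethyl groups were judged too remote to matter. The forecaster therefore likened the case to a heavily substituted biaryl softened by the five-membered geometry and called the barrier substantial.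

The calculation answers the opening question in energy terms. Values are gas-phase electronic energy, counted from the starting minimum. The turn requires a climb of 29.9 kcal/mol to the saddle point. A single starting conformer stands behind the barrier. The guess for the barrier, 19.0 kcal/mol, turned out 10.9 kcal/mol too low.

The motion itself is read from the twist. The twist about N4-C7 passes from about 75° in the starting form to 6° at the top of the barrier and to about 75° in the final form. The guess for the twist at the start, 84°, lay about 9° too wide. The contacts on the flanks of the axis come next, the amino side first. At the top of the barrier, where C3 meets C9, H1···Cl8 is down to 2.22 Å. Where N2 passes C6, the nearest approach is N2···Cl5 at 2.71 Å. The frame around the axis reads as follows. In the starting form the angle C3-N4-C7 is 127°, at the top of the barrier 137°, in the final form 127°. N4-C7 is 1.43 Å at the top of the barrier, against 1.41 Å in the starting form and 1.41 Å in the final form. The torsion angle C3-N4-C7-C6 is -178° at the top of the barrier.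

All of these values rest on a single method. The potential aims to copy ωB97M-V with def2-TZVPD. Start and end share one drawing. The end lies at 0.0 kcal/mol against the start, which counts as level. One ring is symmetric about the axis in the drawing, so a turn in the opposite sense brings equivalent atoms together; it was not computed.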